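Question: for the loss of dihydrogen from the ring methylene carbon of `O=C1C=CCN1`, what does a forecast made from the structures alone say about the barrier and the transition state, and what does the calculation give?

On seeing the structures, the forecaster thought of an elimination in which both hydrogens leave one and the same carbon. The labelled reaction is `O=C1C=C[CH2:4][NH:7]1>>[H][H].[O-]C1=CC=[C:4]=[NH+:7]1`. As drawn, C4 carries H4a and H4b and sits next to N7 in a five-membered ring that also holds a carbon-carbon double bond and a carbonyl group. C4-H4a breaks, C4-H4b breaks, and H4a-H4b forms, so the products are `[H][H]` and the ring species `[O-]C1=CC=C=[NH+]1`, drawn with a positive formal charge on nitrogen and a negative one on oxygen.

The forecaster reasoned that the carbon left behind would be divalent and would be stabilised by the lone pair of the neighbouring nitrogen. It reasoned that the double bond and the carbonyl group would spread this stabilisation over the ring. The forecaster argued that giving up two strong bonds to hydrogen in exchange for one new bond should nevertheless cost a great deal of energy. The barrier was therefore expected to be very high, though the forecaster thought that the nitrogen would keep it below that of a plain methylene group. For the geometry, the forecaster pictured an unsymmetrical saddle point, in which one hydrogen would stay closer to carbon and the other would have moved away toward its partner. It guessed that C4-H4a would be the moderately stretched bond and that C4-H4b would be the strongly stretched one. The forecaster judged that a step so costly in energy should have a saddle point resembling the products, so it expected a late transition state.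

Now to the calculation, beginning with geometry. Three of the named atoms, C4, H4a and H4b, form a ring at the saddle point, and the bond from C4 to N7 lies outside that ring. At the start, the optimised structure has C4-H4a at 1.11 Å at the reactant end of the path and C4-H4b at 1.11 Å. At the saddle point the calculation finds C4-H4a at 2.05 Å at the transition state. The forecast of 1.25 Å for C4-H4a came out 0.80 Å too short. The other bond to hydrogen appears as C4-H4b at 1.40 Å. For this length, the forecast of 1.65 Å for C4-H4b came out 0.25 Å too long. The two hydrogens themselves stand with H4a-H4b at 0.88 Å, against H4a-H4b at 0.77 Å at the product end of the path.

The next question is how far each bond has changed. A word on definitions: the charges are IAO charges and the bond orders are of Wiberg's kind, in the IAO basis, at B3LYP-D3(BJ)/def2-SVP. By these measures, C4-H4a has made 73% of its change in bond order at the transition state, while C4-H4b has made 57% of its change in bond order. For the new bond, H4a-H4b has made 57% of its change in bond order. The ring bond beside the reacting carbon shows an N7-C4 bond order of 1.37. On average the three forming and breaking bonds stand at 62% of their change in bond order. On the position of the saddle point along the path, the blind forecast that the transition state would be late holds: the transition state is late. As to the form of the path, the path runs in two stages through a single transition state, with no minimum between them.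

Last come the energies, and their convention is this: unless something else is named, an energy here is an electronic energy at ωB97M-V/def2-TZVP on geometries from B3LYP-D3(BJ)/def2-SVP in the gas phase, and a barrier is counted from the minimum at the reactant end of the path. The two ends of the path are separated by a 77.4 kcal/mol reaction energy in electronic energy between the minima at the two ends of the path at ωB97M-V/def2-TZVP//B3LYP-D3(BJ)/def2-SVP in the gas phase. The climb to the saddle point comes out as a barrier in electronic energy above the minimum at the reactant end of the path at ωB97M-V/def2-TZVP//B3LYP-D3(BJ)/def2-SVP in the gas phase that comes to 89.7 kcal/mol. The blind forecast of 90.0 kcal/mol for the barrier in electronic energy above the minimum at the reactant end of the path at ωB97M-V/def2-TZVP//B3LYP-D3(BJ)/def2-SVP in the gas phase came out 0.3 kcal/mol too high, which counts as a hit.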